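Look at the drawn reactant `COc1cccc(/[CH:2]=[CH:9]/[CH2:3][O:1][C:5]#[N:7])c1` with me. What sits on the reacting atoms? C2 carries the aryl ring with its methoxy group, and C2 is double-bonded to C9. C9 is joined to the methylene carbon C3, and C3 hangs on the oxygen O1. O1 is bonded to C5, which is triple-bonded to N7. Now look at the product `COc1cccc([C@@H:2]([CH:9]=[CH2:3])[N:7]=[C:5]=[O:1])c1`. There N7 is attached to C2, C3 is a terminal alkene carbon, and O1 stands at the outer end of the cumulated group.

Which bonds must change? N7-C2 forms. O1-C3 breaks. C3-C9 rises to a double bond, and C9-C2 drops to a single bond. C5-O1 rises to a double bond, while the triple bond N7-C5 is drawn double in the product. Count the atoms involved: O1, C3, C9, C2, N7 and C5, so the reacting atoms form a ring of six at the transition state.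

What would you expect from the structures alone? A forecaster who saw nothing but the drawings expected all the shifts to pass through a single cyclic transition state, with no intermediate on the way. The forecaster reasoned that the cyanate fragment leaves readily. It reasoned that partial positive charge on the allyl part could be taken up next to the aryl ring on C2. It therefore expected the breaking of the bond to oxygen to run ahead of the making of the bond to nitrogen. The forecaster thought that a strongly energy-releasing step should not have a late transition state, and it reasoned that giving up the conjugation of the alkene with the ring would keep it from being very early, so that central was its guess. It expected a facile shift and named a barrier to go with that.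

Now walk along the path. Two conventions before you start: barriers are counted from the minimum at the reactant end of the path; unless something else is named they are given in electronic energy, in the gas phase, at B3LYP-D3(BJ)/def2-SVP, and bond orders are Wiberg bond orders in the IAO basis.

Where do the atoms stand near the reactant end? Keep your eye on the two sigma bonds: at 3% of the stretch of the path in which the bonds change the electronic energy at B3LYP-D3(BJ)/def2-SVP in the gas phase is 5.9 kcal/mol above the minimum at the reactant end of the path, with N7-C2 at 2.79 Å (bond order 0.02), O1-C3 at 1.60 Å (0.73).

How high is the top? The path's crest amounts to a 12.4 kcal/mol barrier in electronic energy above the minimum at the reactant end of the path at B3LYP-D3(BJ)/def2-SVP in the gas phase. A single-point energy on the same geometries yields a 17.6 kcal/mol barrier in electronic energy above the minimum at the reactant end of the path at ωB97M-V/def2-TZVP//B3LYP-D3(BJ)/def2-SVP in the gas phase. As for the height, the blind forecast of 22.0 kcal/mol for the barrier in electronic energy above the minimum at the reactant end of the path at B3LYP-D3(BJ)/def2-SVP in the gas phase lies 9.6 kcal/mol over the calculated value.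

Where along the stretch is that crest? The transition state comes at 32% of the stretch of the path in which the bonds change. The blind forecast that the transition state would be central holds: judged by how far the bond changes have come, the transition state is central.

Do the two sigma bonds change side by side? On the sequence: the forecast that O1-C3 would change before N7-C2 along the path holds: along the path O1-C3 changes before N7-C2.

And is there any stop on the way? Regarding the course of the path, the forecast that the path would run in one stage holds: the path has a single stage.

Finally go to the product end and look at the same two distances again: at 97% of the stretch of the path in which the bonds change the electronic energy at B3LYP-D3(BJ)/def2-SVP in the gas phase is 11.9 kcal/mol below the minimum at the reactant end of the path, with N7-C2 at 1.54 Å (bond order 0.86), O1-C3 at 2.85 Å (0.01).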